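A: Start with the drawing, `[H]/N=[C:3](/C)[C:2](=C)/[C:1](O)=[N:7]/N`. C3 is an imine carbon that carries a methyl group and an imine nitrogen with one hydrogen. It is bonded to C2, which bears a terminal methylene group. C2 is joined to C1, C1 carries the hydroxyl group, and C1 is doubly bonded to N7, which bears an amino group.

B: And the product?

A: It is drawn as `[H]/N=[C:3](/C)[N:7](N)[C:1](O)=[C:2]=C`. The whole imine unit has moved. C2-C3 breaks and C3-N7 forms. C1-C2 rises to a double bond, so C2 sits in the middle of a cumulated pair of double bonds. C1-N7 drops to a single bond.

B: So C3, C2, C1 and N7 are the reacting atoms, a ring of four at the transition state. What would one expect from that alone?

A: The forecaster reasoned that a carbon group bonded in part to both termini of a four-membered arrangement should cost a high barrier. It reasoned that lone pairs on the nitrogens could soften this cost but should leave it in place.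

B: And the position of the saddle point?

A: The forecaster judged the product, with its cumulated double bonds, to be the poorer arrangement, and it reasoned that the transition state should therefore be late. The forecaster thought that the carbon-carbon bond would have to loosen so that the nitrogen lone pair could capture C3, so that breaking would run ahead of forming. It expected one saddle and a path in one stage.

B: Then walk the path. Conventions before anything else.

A: For the energies, the level is B3LYP-D3(BJ)/def2-SVP in the gas phase and the energies are given in electronic energy, unless something else is named; a barrier is counted from the minimum at the reactant end of the path. For the bonding, charges are IAO charges and bond orders are Wiberg bond orders in the IAO basis.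

B: Where do C3 and N7 stand at the start of the stretch in which the bonds change?

A: In the calculation, at 1% of the stretch of the path in which the bonds change the electronic energy at B3LYP-D3(BJ)/def2-SVP in the gas phase is 25.9 kcal/mol above the minimum at the reactant end of the path, with C3-N7 at 2.23 Å (bond order 0.07), C2-C3 at 1.54 Å (0.95).

B: Now look at the same two contacts near the middle of the stretch.

A: There, at 49% of that stretch the energy is 58.6 kcal/mol, with C3-N7 at 1.51 Å (bond order 0.87), C2-C3 at 2.20 Å (0.21).

B: Where does the transition state lie between those points?

A: In the calculation the transition state comes at 39% of the stretch of the path in which the bonds change. On its position: the blind forecast that the transition state would be late does not hold: judged by how far the bond changes have come, the transition state is central.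

B: Which of the two bonds is further on at that point?

A: The bond orders say that at the transition state, C3-N7 is further along than C2-C3. Along the stretch, C3-N7 reaches half of its change at 32% of the stretch of the path in which the bonds change, and C2-C3 reaches half of its change at 39% of that stretch.

B: Does that decide the sequence?

A: On the sequence: the blind forecast that C2-C3 would change before C3-N7 along the path is one that the numbers lean against: they put C3-N7 ahead, though not by enough on every measure for a firm call.

B: And the shape of the path?

A: On the shape: the forecast that the path would run in one stage does not hold: the path runs in two stages through a single transition state, with no minimum between them.

B: How high is the top?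

A: The calculation gives a 64.8 kcal/mol barrier in electronic energy above the minimum at the reactant end of the path at B3LYP-D3(BJ)/def2-SVP in the gas phase. Single points on the same geometries give a 67.7 kcal/mol barrier in electronic energy above the minimum at the reactant end of the path at ωB97M-V/def2-TZVP//B3LYP-D3(BJ)/def2-SVP in the gas phase.

B: And the height against what was said from the structures?

A: On the height: the blind forecast of 40.0 kcal/mol for the barrier in electronic energy above the minimum at the reactant end of the path at B3LYP-D3(BJ)/def2-SVP in the gas phase came out 24.8 kcal/mol too low.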